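At the reactant end of the path stand two partners, and what has to be known to begin with is what is joined to what. The reaction as drawn is `C[C:4]#[N:7].C[C:8]1([OH:6])C[CH:2]1N>>C/[C:4](=[N:7]/[H])[CH:2](N)C[C:8](C)=[O:6]`. One partner is `C[C:4]#[N:7]`: C4 carries a methyl group and is tied to N7 by a triple bond. The other is `C[C:8]1([OH:6])C[CH:2]1N`, a ring of three carbon atoms. In that ring, C8 carries a methyl group and a hydroxyl group, whose oxygen is O6 and whose hydrogen is H6. C2 carries an amino group, and a methylene group links C2 and C8 on the other side of the ring.

What can be read off the two sides of the arrow without any calculation? C2-C4 forms, and H6-N7 forms. C8-C2 breaks, so the ring opens, and O6-H6 breaks. C8-O6 rises to a double bond, and C4-N7 drops to a double bond. In the drawn product, C2 is bonded to the amino group, the methylene group and C4, while N7 carries the former H6.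

The drawings name the changes and stop there. A careful reader still has to ask three things. Where on the path does the transition state lie? How high is it? Do the bonds change together or one after the other?

Any answer needs its terms pinned down. For the energies, barriers are counted from the complex of the two partners; unless something else is named they are given in electronic energy, in the gas phase, at B3LYP-D3(BJ)/def2-SVP. For the bonds, bond orders are Wiberg bond orders in the IAO basis.

The four bonds to watch are C2-C4, H6-N7, C8-C2 and O6-H6. At 2% of the stretch of the path in which the bonds change the electronic energy at B3LYP-D3(BJ)/def2-SVP in the gas phase is 15.4 kcal/mol above the complex of the two partners, with C2-C4 at 2.59 Å (bond order 0.02), H6-N7 at 1.71 Å (0.12), C8-C2 at 1.59 Å (0.87), O6-H6 at 0.98 Å (0.75).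

Next comes the position of the saddle point along this stretch. The transition state comes at 44% of the stretch of the path in which the bonds change. Judged by how far the bond changes have come, the transition state is central. At the transition state the reacting atoms form a ring of six atoms: C2, C4, N7, H6, O6 and C8.

How high does that saddle point stand? The calculation gives a barrier of 43.2 kcal/mol in electronic energy above the complex of the two partners at B3LYP-D3(BJ)/def2-SVP in the gas phase. Beside it stands a barrier of 48.9 kcal/mol in electronic energy above the complex of the two partners at ωB97M-V/def2-TZVP//B3LYP-D3(BJ)/def2-SVP in the gas phase.

The timing of the bonds remains to be examined, beginning at the saddle point itself. At the transition state, H6-N7, C8-C2 and O6-H6 are about equally far along. The same question can then be put to each bond over the whole stretch. C8-C2 is half changed at 42% of the stretch of the path in which the bonds change, and H6-N7 is half changed at 43% of that stretch. O6-H6 is half changed at 44% of that stretch, and C2-C4 is half changed at 51% of that stretch.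

Does the path pause anywhere on the way? The path runs in one stage.

One more place needs inspecting, on the far side of the saddle point, with the same four bonds in view. At 49% of the stretch of the path in which the bonds change the electronic energy at B3LYP-D3(BJ)/def2-SVP in the gas phase is 41.4 kcal/mol above the complex of the two partners, with C2-C4 at 2.21 Å (bond order 0.45), H6-N7 at 1.10 Å (0.66), C8-C2 at 1.99 Å (0.31), O6-H6 at 1.41 Å (0.23). At 49% of that stretch the path is not yet at its end: the energy there lies 62.9 kcal/mol above the minimum at the product end of the path. The step has a reaction energy of -21.5 kcal/mol in electronic energy between the minima at the two ends of the path at B3LYP-D3(BJ)/def2-SVP in the gas phase.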